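Let me start with what is drawn. The diene is `CO[C:4]([CH:1]=[CH2:5])=[CH2:9]`. A methoxy group sits on C4, one of its two inner carbons. C4 also carries the methylene end C9. The other inner carbon, C1, carries the methylene end C5. So C9 is bonded directly to the carbon with the methoxy group, and C5 is two bonds away from it.

The partner is `CC/[CH:8]=[N:2]/C`. An ethyl group stands on C8. A methyl group stands on N2. Those two atoms share the double bond that has to react.

Two new bonds must form, and I see two ways to match the ends. One way joins C5 to C8 and C9 to N2: `CO[C:4]([CH:1]=[CH2:5])=[CH2:9].CC/[CH:8]=[N:2]/C>>CC[C@H:8]1[CH2:5][CH:1]=[C:4](OC)[CH2:9][N:2]1C`. That fork carries the para paths, endo para and exo para. The other way joins C9 to C8 and C5 to N2: `CO[C:4]([CH:1]=[CH2:5])=[CH2:9].CC/[CH:8]=[N:2]/C>>CC[C@@H:8]1[CH2:9][C:4](OC)=[CH:1][CH2:5][N:2]1C`. That fork carries the meta paths, exo meta and endo meta. Within each pair the bonds are the same, and the name endo or exo tells the two paths apart. On all four, the reacting atoms form a ring of six atoms. C1-C4 rises to a double bond. C5-C1, C4-C9 and C8-N2 each drop to a single bond.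

What would one expect from the structures alone? The forecaster reasoned that the methoxy group would push electron density toward C9. It reasoned that C8 would be the electrophilic end of the imine and that N2 would be the nucleophilic end. The forecaster expected that C9 would pair with C8 and that N2 would close onto C5. The para pairing was expected to fight the polarisation of both partners. The forecaster expected that both meta paths would lie below both para paths. The forecaster judged that the ethyl group on C8 would settle endo against exo in each pair. It argued that an endo ethyl group would stand close to C4 and its methoxy group. The forecaster reasoned that exo would lie below endo in both pairs.

Energies are given in electronic energy at ωB97M-V/def2-TZVP//B3LYP-D3(BJ)/def2-SVP in the gas phase and a barrier is counted from the separated molecules, unless something else is named. The blind forecast that the barriers would rise in the order the exo meta path, the endo meta path, the exo para path and the endo para path holds: in rising order of the barrier in electronic energy above the separated molecules at ωB97M-V/def2-TZVP//B3LYP-D3(BJ)/def2-SVP in the gas phase: the exo meta path, 25.6 kcal/mol; the endo meta path, 27.8 kcal/mol; the exo para path, 29.7 kcal/mol; the endo para path, 32.6 kcal/mol.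

Next come the saddle points. The bond orders are of Wiberg's kind, in the IAO basis and the charges are IAO charges, at B3LYP-D3(BJ)/def2-SVP. I ask of each one how far its new bonds have come.

I take endo para. C5-C8 stands at 44% of its change in bond order at the transition state of the endo para path, and C9-N2 stands at 41% of its change in bond order. At the transition state of the endo para path, C5-C8 and C9-N2 are about equally far along, and the transition state of the endo para path is central.

Now exo meta, with the other pairing. C9-C8 stands at 31% of its change in bond order at the transition state of the exo meta path, and C5-N2 stands at 49% of its change in bond order. The transition state of the exo meta path is central.

Exo para comes next. C5-C8 stands at 38% of its change in bond order at the transition state of the exo para path, and C9-N2 stands at 44% of its change in bond order. The transition state of the exo para path is central.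

Then endo meta. C9-C8 stands at 38% of its change in bond order at the transition state of the endo meta path, and C5-N2 stands at 37% of its change in bond order. C9-C8 and C5-N2 are about equally far along at the transition state of the endo meta path, and the transition state of the endo meta path is early.

Time to set the two meta paths against each other. The exo meta path is favoured over the endo meta path, of the paths computed. For that pair, the barrier in electronic energy above the separated molecules at ωB97M-V/def2-TZVP//B3LYP-D3(BJ)/def2-SVP in the gas phase of the endo meta path lies 2.2 kcal/mol above that of the exo meta path. Crossing to the para side, the barrier in electronic energy above the separated molecules at ωB97M-V/def2-TZVP//B3LYP-D3(BJ)/def2-SVP in the gas phase of the exo para path lies 4.1 kcal/mol above that of the exo meta path. The remaining pairing I note as well: the barrier in electronic energy above the separated molecules at ωB97M-V/def2-TZVP//B3LYP-D3(BJ)/def2-SVP in the gas phase of the endo para path lies 7.0 kcal/mol above that of the exo meta path.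

What about the products? Each one is a six-membered ring with one double bond, and the methoxy group stands on that double bond. In rising order of the reaction energy in electronic energy between the separate, relaxed molecules of the two sides at ωB97M-V/def2-TZVP//B3LYP-D3(BJ)/def2-SVP in the gas phase: the endo meta path, -32.5 kcal/mol, and the exo meta path, -32.5 kcal/mol, and the endo para path, -32.0 kcal/mol, and the exo para path, -32.0 kcal/mol, about the same.

Now the charges at the saddle points. I begin with the two diene ends. The endo para path carries a charge of -0.29 e on C5 at the transition state of the endo para path and a charge of -0.26 e on C9. The exo meta path carries a charge of -0.41 e on C9 at the transition state of the exo meta path and a charge of -0.16 e on C5. The exo para path carries a charge of -0.30 e on C5 at the transition state of the exo para path and a charge of -0.24 e on C9. The endo meta path carries a charge of -0.35 e on C9 at the transition state of the endo meta path and a charge of -0.18 e on C5.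

I turn to the nitrogen. Its charges line up like this: in rising order of the charge on N2 at the transition state: the endo meta path, -0.29 e, and the endo para path, -0.28 e, about the same; the exo para path, -0.25 e, and the exo meta path, -0.23 e, about the same.

Does the charge on N2 at the transition state go along with the barrier?

Among the four paths, in three of the four pairs that differ in both, the lower barrier in electronic energy above the separated molecules at ωB97M-V/def2-TZVP//B3LYP-D3(BJ)/def2-SVP in the gas phase goes with the less negative charge on N2 at the transition state, in the other one with the more negative; in two further pairs the barrier differs though that charge does not.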